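In `C[C:8](C)(N/[CH:5]=[CH:4]\N)[CH:7]=O>>C[C:8]1(C)N[C@@H:5]1[C@H:4](N)[CH:7]=O`, C8-C5 and C7-C4 have to be made and C8-C7 has to be broken: what does each structure hold, and what barrier does this step carry?

By its class are meant the steps of two public data sets, computed anew, that share its pattern of bonds formed, broken and changed in order between the same elements.

The reactant `C[C:8](C)([CH:7]=O)N/[CH:5]=[CH:4]\N` is an open chain with no ring and no formal charge. C8 bears two methyl groups, the aldehyde carbon C7 and a secondary amine nitrogen, and it carries no hydrogen. That nitrogen has one hydrogen and links C8 to C5. C5 is one end of a carbon-carbon double bond and bears this nitrogen and one hydrogen. C4 is the other end of that double bond and bears a primary amino group and one hydrogen. C7 bears one hydrogen and its oxygen, joined by a carbon-oxygen double bond.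

C8-C7 breaks, and the aldehyde group is lost from C8. C7-C4 forms, which places the aldehyde group on C4. C8-C5 forms as a new bond between the two carbons that the nitrogen already links. C5-C4 drops to a single bond. At the saddle point the reacting atoms C8, C5, C4 and C7 form a ring of four atoms.

The product `C[C:8]1(C)N[C@@H:5]1[C@H:4](N)[CH:7]=O` is an aziridine: its new three-membered ring consists of C8, C5 and the nitrogen. C8 now bears the two methyl groups as a ring carbon, and C5 bears one hydrogen and C4. C4 now bears the amino group, one hydrogen and C7. C5 and C4 are both drawn as stereocentres. Every hydrogen stands on the same atom in both structures, and the carbon-oxygen double bond is drawn on both sides.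

Electronic energies in the gas phase, barriers from the minimum at the reactant end of the path; both levels on geometries from B3LYP-D3(BJ)/def2-SVP.

From B3LYP/def2-SVP to B3LYP-D3(BJ)/def2-SVP this step's barrier goes from 75.2 kcal/mol to 74.6 kcal/mol: by -0.6 kcal/mol.

That move has a median of -0.5 kcal/mol in its class (256 steps computed alike) and runs from -1.8 kcal/mol to +0.2 kcal/mol in eight of ten: this step lies inside that span.

Between B3LYP/def2-SVP and B3LYP-D3(BJ)/def2-SVP the class's median move is small, -0.5 kcal/mol: on a next step of this class computed alike it is the allowance that counts: 1.3 kcal/mol around the barrier at B3LYP/def2-SVP with the median added, as in eight of ten or more of these steps.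

On this step itself 75.2 kcal/mol with the median added gives 74.7 kcal/mol, 0.1 kcal/mol from the 74.6 kcal/mol at B3LYP-D3(BJ)/def2-SVP: within that allowance; taken as it is, the barrier at B3LYP/def2-SVP misses that at B3LYP-D3(BJ)/def2-SVP by 0.6 kcal/mol; this step is itself among the 256 steps counted.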